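The bonds to account for in `O=[C:5]1[CH2:6][C@@H:7](c2ccccn2)[O:2]1>>O=[C:5]=[O:2].c1ccc([CH:7]=[CH2:6])nc1` are four: C6-C5 breaks, C7-O2 breaks, C6-C7 rises to a double bond, and O2-C5 rises to a double bond. All four pairs of atoms are already joined in the reactant, and no new bond forms between atoms that stood apart.

What is the reactant as drawn? `O=[C:5]1[CH2:6][C@@H:7](c2ccccn2)[O:2]1` carries a four-membered ring of three carbons and one oxygen. The ring runs from C5 to C6, on to C7, on to O2 and back to C5. C5 is the carbonyl carbon, with an oxygen outside the ring on a double bond, and O2 is the ring oxygen of the ester group. C6 is a methylene. C7 bears one hydrogen and a pyridine ring, attached through the carbon next to the pyridine nitrogen, and it is the one stereocentre of the molecule.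

Where do the ring atoms end up? The two bonds that break, C6-C5 and C7-O2, lie on opposite sides of the ring, so the ring divides into two fragments. One fragment holds C5, O2 and the carbonyl oxygen, and it is carbon dioxide, `O=C=O`. The other holds C6, C7 and the pyridine ring, and it is the alkene `C=Cc1ccccn1`. One molecule gives two.

What stays untouched? The double bond from C5 to the carbonyl oxygen is drawn on both sides of the arrow. The pyridine ring keeps all its bonds, and its link to C7 stays. C6 keeps its two hydrogens and C7 keeps its one. Every atom is formally neutral on both sides.

How high is the barrier to this ring cleavage? No structure was relaxed in a solvent: each number there rests on single points at the gas-phase geometries and is set against the gas phase; energies are electronic, at B3LYP-D3(BJ)/def2-SVP, the barrier counted from the minimum at the reactant end of the path; 0.5 kcal/mol or less counts as about the same. The calculation gives a barrier of 33.6 kcal/mol in the gas phase.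

Acetonitrile lowers the barrier by 4.1 kcal/mol in the conductor-like model and lowers it by 3.6 kcal/mol in SMD. Toluene lowers the barrier by 2.1 kcal/mol in the conductor-like model and lowers it by 1.6 kcal/mol in SMD. In the conductor-like model the barrier comes out 2.0 kcal/mol lower in acetonitrile than in toluene.

The charges are IAO charges. The labelled atoms are the ring atoms of `O=[C:5]1[CH2:6][C@@H:7](c2ccccn2)[O:2]1`, namely C5, C6, C7 and O2; at them C6-C5 and C7-O2 break, and C6-C7 and O2-C5 each rise to a double bond. At the transition state the labelled atoms bear 0.24 e more charge, signs aside, than at the reactant end of the path. Of every 100 steps computed alike whose labelled atoms bear over 0.10 e more charge, signs aside, at the transition state, acetonitrile in the conductor-like model lowers the barrier in 62, leaves it about the same in 21 and raises it in 17: this step is one of the 62 with the lower barrier; in SMD acetonitrile lowers this step's barrier. On the same geometries the more reliable ωB97M-V/def2-TZVP gives this step a gas-phase barrier of 40.7 kcal/mol.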